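`C[C:9](=[O:3])/[CH:2]=[CH:8]/N`

At the saddle point the reacting atoms O3, C9, C2 and C8 form a ring of four atoms, and every bond that changes lies in it. The starting molecule `C[C:9](=[O:3])/[CH:2]=[CH:8]/N` is an open chain: a methyl group sits on the carbonyl carbon C9, C9 is joined to the alkene carbon C2, and C2 to C8, which bears the amino group. In the product `C[C:9]1=[CH:2][CH:8](N)[O:3]1` the oxygen O3 is bonded to C8 as well as to C9, so a four-membered ring has closed. Read from the drawn structures, C8-O3 forms, C2-C8 drops to a single bond, C9-C2 rises to a double bond, and C9-O3 drops to a single bond. One new bond is made and none is broken outright; the two double bonds of the chain give way to one in the ring.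

The saddle point and the minima on both sides of it were optimised at B3LYP-D3(BJ)/def2-SVP in the gas phase; each further level is a single point on those structures. How high is the barrier of this ring closure, and what does the number become when the energies are taken at another level? The convention comes before any energy: barriers are counted from the minimum at the reactant end of the path; unless something else is named they are given in electronic energy, in the gas phase, at B3LYP-D3(BJ)/def2-SVP.

The shifts are taken one level at a time, starting from the geometry's own level. With the dispersion term left out of the name, in electronic energy in the gas phase, the change from B3LYP-D3(BJ)/def2-SVP to B3LYP/def2-SVP//B3LYP-D3(BJ)/def2-SVP moves the barrier, counted from the minimum at the reactant end of the path, by 0.0 kcal/mol, which counts as about the same. For the next level, in electronic energy in the gas phase, the change from B3LYP-D3(BJ)/def2-SVP to M06-2X/def2-TZVP//B3LYP-D3(BJ)/def2-SVP moves the barrier, counted from the minimum at the reactant end of the path, by 0.0 kcal/mol, which counts as about the same. For the remaining level, in electronic energy in the gas phase, the change from B3LYP-D3(BJ)/def2-SVP to ωB97M-V/def2-TZVP//B3LYP-D3(BJ)/def2-SVP lowers the barrier, counted from the minimum at the reactant end of the path, by 2.4 kcal/mol.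

The barriers themselves come in the same order of levels: with the saddle point and the minima on both sides kept as optimised at B3LYP-D3(BJ)/def2-SVP, the barrier in electronic energy above the minimum at the reactant end of the path in the gas phase comes to 37.7 kcal/mol at B3LYP-D3(BJ)/def2-SVP, 37.7 kcal/mol at B3LYP/def2-SVP, 37.7 kcal/mol at M06-2X/def2-TZVP and 35.4 kcal/mol at ωB97M-V/def2-TZVP.

What separates the open chain from the closed ring in energy? At the geometry's own level the calculation gives a reaction energy in electronic energy between the minima at the two ends of the path at B3LYP-D3(BJ)/def2-SVP in the gas phase that comes to 32.3 kcal/mol. The single points then yield a reaction energy in electronic energy between the minima at the two ends of the path at B3LYP/def2-SVP//B3LYP-D3(BJ)/def2-SVP in the gas phase that comes to 32.0 kcal/mol. Next stands a reaction energy in electronic energy between the minima at the two ends of the path at M06-2X/def2-TZVP//B3LYP-D3(BJ)/def2-SVP in the gas phase that comes to 27.6 kcal/mol. The series closes with a reaction energy in electronic energy between the minima at the two ends of the path at ωB97M-V/def2-TZVP//B3LYP-D3(BJ)/def2-SVP in the gas phase that comes to 26.9 kcal/mol.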